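`O=[S:2]1(=O)[CH2:8][CH:4]=[CH:3][C:5](c2ccoc2)=[CH:10][CH2:9]1`

S2 carries two oxo groups and is bonded to two methylene carbons, C8 and C9, and these three atoms belong to a seven-membered ring. Next to the methylene carbons stand C4 and C10, each with one hydrogen. C10 is double-bonded to C5, which bears a furan ring, joined through a carbon that is not next to the furan oxygen. C4 is double-bonded to C3, and C3 is singly bonded to C5. The reaction as drawn: `O=[S:2]1(=O)[CH2:8][CH:4]=[CH:3][C:5](c2ccoc2)=[CH:10][CH2:9]1>>O=[S:2]=O.c1cc(/[C:5](=[CH:3]/[CH:4]=[CH2:8])[CH:10]=[CH2:9])co1`. As drawn, from left to right, this step is a cheletropic loss of sulfur dioxide from a 2,7-dihydrothiepine 1,1-dioxide to a hexa-1,3,5-triene whose middle double bond is cis along the chain. The bonds C8-S2 and C9-S2 break, and S2 leaves with both its oxygens as sulfur dioxide. C8-C4 rises to a double bond, C3-C5 rises to a double bond and C10-C9 rises to a double bond, while C4-C3 drops to a single bond and C5-C10 drops to a single bond. The ring is gone: C8 and C9 are now the two methylene ends of an open carbon chain, with sulfur on neither. Barriers from the reactant at its lowest located minimum, in electronic energy, in the gas phase, on geometries optimised at B3LYP-D3(BJ)/def2-SVP. This step's barrier is 20.1 kcal/mol at B3LYP-D3(BJ)/def2-SVP and 37.5 kcal/mol at ωB97M-V/def2-TZVP: it moves by +17.4 kcal/mol. That move has a median of +16.9 kcal/mol in its class (109 steps computed alike) and runs from +16.1 kcal/mol to +17.3 kcal/mol in eight of ten: this step lies over the upper end of that span. Take the barrier at B3LYP-D3(BJ)/def2-SVP of a next step computed alike and add the median of its class; the barrier at ωB97M-V/def2-TZVP should lie within 0.8 kcal/mol of that: in the class itself that held for eight of ten or more of the steps. Taken as it is, this step's barrier at B3LYP-D3(BJ)/def2-SVP misses the one at ωB97M-V/def2-TZVP by 17.4 kcal/mol; the sum with the median, 37.0 kcal/mol, is 0.5 kcal/mol off, within the allowance; the allowance is the greater distance from the median to an end of the span, so a step past the end nearer the median may still lie within it. This step is one of the 109 steps counted.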